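In `CC(C)(C)c1ccc([S@H+:6][SiH2-:3])cc1>>CC(C)(C)c1ccc([S:6][SiH3:3])cc1`, Si3-H6 forms and S6-H6 breaks. As drawn, from left to right, this step is a shift of a hydrogen from sulfur to silicon in the Lewis adduct of a silylene with a single thiol molecule, the second half of the insertion into the S-H bond, computed in the gas phase.

The left side is one neutral molecule drawn with two formal charges, plus on S6 and minus on Si3. Its aryl group is a benzene ring with a tert-butyl group para to the sulfur. S6 is three-bonded: the ring carbon, Si3 and H6. As drawn, it also keeps one lone pair, and the drawing marks it as a stereocentre. Si3 is three-bonded as well, with two hydrogens of its own and a lone pair. H6 starts on S6 and ends on Si3, and these two atoms are direct neighbours in the drawing.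

The right side is again one molecule, a neutral aryl silyl sulfide with no formal charges anywhere. S6 now has two bonds and two lone pairs, and its stereo mark is gone. Si3 is four-bonded, and H6 is its third hydrogen. The lone pair drawn on Si3 on the left has no counterpart there on the right.

The geometries, the harmonic frequencies and the energies all come from one level, B3LYP-D3(BJ)/def2-SVP in the gas phase; in this class one molecule becomes another; each reaction energy is the difference between the reactant and the product, each at its lowest located minimum: what the product side has, less what the reactant side has; free energies are for ideal gases at 298.15 K, each species at 1 atm; the entropy term of a correction is minus that temperature times the change of entropy, so a loss of entropy gives it a plus sign. In electronic energy the reaction energy is -46.2 kcal/mol, in free energy -45.2 kcal/mol: this step's correction comes to +1.0 kcal/mol. The number of molecules stays the same, so translation and nearly all rotation carry over: the entropy term alone comes to +0.4 kcal/mol; beside the entropy term stands +0.6 kcal/mol of zero-point energy and thermal enthalpy. Taking every class together, over 17,607 computed steps in which one molecule becomes another, none larger than 26 non-hydrogen atoms, the middle one of the corrections is +0.1 kcal/mol; four in five stay between -1.6 kcal/mol and +3.1 kcal/mol; a step of an unknown class can go by the rule by the count of molecules: its electronic reaction energy alone, with a margin of 3.0 kcal/mol. Within the class, over 141 counted steps, the correction has its median at +1.3 kcal/mol; +0.5 kcal/mol to +2.2 kcal/mol holds four of five; this step lies inside that range. The class's own rule puts the reaction energy in free energy of a further step of the class at its electronic reaction energy plus 1.3 kcal/mol, margin 0.9 kcal/mol, that range's farthest reach from its median, which covers at least four in five of the counted steps; what the margin covers is the correction's spread, not the error of a reaction energy; 0.9 kcal/mol on a median correction of 1.3 kcal/mol: more than half: what the class adds for a further step is the direction of the correction more than a number. Here the rule by the count of molecules leaves -46.2 kcal/mol as it stands, and the calculation gives -45.2 kcal/mol: a gap of 1.0 kcal/mol, inside that rule's margin of 3.0 kcal/mol. Worked with the class's median, -46.2 kcal/mol plus 1.3 kcal/mol comes to -44.9 kcal/mol, which lies 0.3 kcal/mol from the computed -45.2 kcal/mol, inside the class's margin of 0.9 kcal/mol; here the class's rule comes nearer.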